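`C/[C:5](C1CC1)=[S+:2]\[O-:6].N#C[C:3]#[C:7]C#N>>C[C@:5]1(C2CC2)[S:2][O:6][C:7](C#N)=[C:3]1C#N`

`C/[C:5](CC#N)=[S+:2]\[O-:6].N#C[C:3]#[C:7]C#N>>C[C@:5]1(CC#N)[S:2][O:6][C:7](C#N)=[C:3]1C#N`

The two reactions shown share their class: either one, taken from left to right as drawn, is a 1,3-dipolar cycloaddition of a sulfine (a thiocarbonyl oxide) to an alkyne.

A single group separates the two structures: C5 bears a cyclopropyl group in the cyclopropyl member and a cyanomethyl group in the cyanomethyl member. On the left-hand side of each reaction stand two molecules. One is the sulfine, in which C5 also bears a methyl group and is double-bonded to S2, and S2, formally positive, carries O6, formally negative. The other is the alkyne, with the triple bond C3-C7 and a cyano group on each of these two carbons; it is one and the same molecule in both members. On the right-hand side stands one molecule, a five-membered ring that runs C5, S2, O6, C7, C3 and back to C5, with neither formal charge left. Two bonds are new there: C5-C3 and O6-C7. C5-S2 is a single bond on the right-hand side, and C3-C7 is a double bond. No bond between two of these atoms is gone. The changed group sits directly on C5, an atom whose bonds change, on both sides: on the left-hand side at the sulfine carbon, on the right-hand side at the ring carbon that holds C5-C3. In the cyanomethyl group, a methylene carbon stands between C5 and the cyano group, which lies one atom further off.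

One definition serves both members: right-hand side less left-hand side, taken between the separate, relaxed molecules of the two sides; the same structures, those optimised at B3LYP-D3(BJ)/def2-SVP, are used at both levels; what is compared throughout is the electronic reaction energy in the gas phase; lower means more negative or less positive, and a lower member is named only where the two differ by more than 1.0 kcal/mol. At B3LYP-D3(BJ)/def2-SVP the reaction energy of the cyclopropyl member is -58.2 kcal/mol and that of the cyanomethyl member -57.2 kcal/mol, 1.0 kcal/mol from each other: no lower member is named. The cyclopropyl member has a reaction energy of -52.6 kcal/mol at ωB97M-V/def2-TZVP, the cyanomethyl member one of -51.4 kcal/mol; the two differ by 1.2 kcal/mol, with the cyclopropyl member the lower. Run the cyanomethyl member's reaction forwards and the cyclopropyl member's backwards, on paper: the energy of that exchange is the cyanomethyl member's reaction energy less the cyclopropyl member's. The cyclopropyl member's reaction energy shifts by +5.6 kcal/mol between B3LYP-D3(BJ)/def2-SVP and ωB97M-V/def2-TZVP; the cyanomethyl member's shifts by +5.8 kcal/mol: the difference goes from +1.0 kcal/mol to +1.2 kcal/mol, a change of 0.2 kcal/mol. From 461 reactions of this class 566 pairs were formed and counted: by size, reaction energies shift by 11.6 kcal/mol in the median and differences change by 0.6 kcal/mol; eight in ten differences change by no more than 1.8 kcal/mol; 435 pairs can be ranked at B3LYP-D3(BJ)/def2-SVP, and at ωB97M-V/def2-TZVP the ranking is unchanged in 374, reversed in none and lost, as too close, in 61; this pair was itself counted. On a further pair from this class, the difference at B3LYP-D3(BJ)/def2-SVP is kept as the estimate at ωB97M-V/def2-TZVP, with 1.8 kcal/mol either way covering eight cases out of ten; the lower member stays the lower in 374 of 435 pairs that can be ranked; the 0.6 kcal/mol of a difference compares with 11.6 kcal/mol for a reaction energy on its own: at least double; what is measured is the change of level, not the error of either level. In this pair the difference changes by 0.2 kcal/mol, within the rule's 1.8 kcal/mol; the call is too close at B3LYP-D3(BJ)/def2-SVP; at ωB97M-V/def2-TZVP the lower reaction energy belongs to the cyclopropyl member.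

How often such an estimate holds was counted on some computed cases of the class; for further cases it may hold less often.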